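In `C[N+:8](=[CH2:5])[CH-:6]/[CH:9]=[C:3](/c1ccc(C#N)cc1)[CH3:4]>>C[N:8]([CH3:5])/[CH:6]=[CH:9]\[C:3](c1ccc(C#N)cc1)=[CH2:4]`, the carbon that gives up hydrogen, C4, is a methyl group on C3, and C3 also bears a phenyl ring with a cyano group in the para position. The carbon that takes up hydrogen, C5, is a methylene group on N8, and N8 also bears a methyl group and C6. The step drawn here, read from left to right, is a [1,6] shift of hydrogen from a methyl group, cis to the dipole on the far carbon of the vinyl group, to the methylene end of a vinyl azomethine ylide, giving an N-methyl-1-aminodiene. The reactant `[CH2:5]=[N+:8](C)[CH-:6]/[CH:9]=[C:3](\[CH3:4])c1ccc(C#N)cc1` is a vinyl azomethine ylide: N8 carries the formal positive charge, C6 carries the formal negative charge and holds one hydrogen, and C9 links C6 to C3. As drawn, C4 stands cis to C6 across the double bond at C3, with the aryl ring trans to C6. The product `[CH2:4]=[C:3](/[CH:9]=[CH:6]\[N:8](C)[CH3:5])c1ccc(C#N)cc1` is a neutral aminodiene with no formal charges: N8 is an amine nitrogen bearing two methyl groups and C6, and the aryl ring stands on C3, next to a terminal methylene group at C4. N8 and C3 stand cis across the double bond between C6 and C9. H4 passes from C4 to C5: H4-C5 is the new bond, and H4-C4 is lost. C4 is left with two hydrogens, and C5 now has three. N8-C5 drops to a single bond, and C3-C9 drops to a single bond. C9-C6 rises to a double bond, and C4-C3 rises to a double bond. A reaction energy is the difference between the reactant and the product, each at its lowest located minimum; all energies are electronic energies in the gas phase; both levels are run on one set of geometries, from B3LYP-D3(BJ)/def2-SVP. This step's reaction energy reads -20.8 kcal/mol at M06-2X/def2-TZVP and -24.3 kcal/mol at ωB97M-V/def2-TZVP; the shift is -3.5 kcal/mol. In this class, with 127 steps counted, shifts run from -2.6 kcal/mol to -1.0 kcal/mol in eight cases of ten, with a median of -1.7 kcal/mol; this step, one of those counted, lies under that span. With a further step of this class in hand, its reaction energy at M06-2X/def2-TZVP less 1.7 kcal/mol stands for the one at ωB97M-V/def2-TZVP, with a margin of 0.9 kcal/mol (how far that span reaches from its median); the margin is on the shift between the two levels alone, not on how accurate either level is; in this class the margin exceeds half of the median shift (0.9 kcal/mol against 1.7 kcal/mol): eight of ten counted steps shift the same way, by anything from -2.6 kcal/mol to -1.0 kcal/mol, so the rule gives the direction rather than the size. This step by the rule: -20.8 kcal/mol less 1.7 kcal/mol comes to -22.5 kcal/mol; the calculation at ωB97M-V/def2-TZVP has -24.3 kcal/mol, a gap of 1.8 kcal/mol, outside the margin; if the 1.7 kcal/mol is left out, the gap comes to 3.5 kcal/mol.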